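Which bonds have to be made and broken in `CC[C@@:4]1(C(C)(C)C)[CH2:2][C:3](=O)[O:8]1>>CC[C:4](C(C)(C)C)=[O:8].O=[C:3]=[CH2:2]`, and what margin does the computed barrier of this step leave for a further step of its class?

Two bonds have to break, C2-C4 and O8-C3, and the drawing shows no new bond between atoms that were apart. The step drawn here, read from left to right, is a [2+2] cycloreversion of a beta-lactone to a ketene and a carbonyl compound. The reactant holds a four-membered ring of C4, C2, C3 and O8. C2 is a methylene carbon with two hydrogens, set between C4 and C3. C3 is the carbonyl carbon of the lactone, and it carries an oxygen outside the ring beside its ring bond to O8. C4 is a stereocentre with four partners: O8, C2, an ethyl group and a tert-butyl group, with no hydrogen on it. Each product holds two of the ring atoms: C4 and O8 stand in the ketone, C2 and C3 in the ketene. The ketone is ethyl tert-butyl ketone, in which C4-O8 rises to a double bond and C4 is no longer a stereocentre. In the ketene, C2-C3 rises to a double bond, and C3 stands between C2 and its oxygen with a double bond to each.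

Barriers are heights above the reactant at its lowest located minimum; every structure stays as optimised in the gas phase; a solvent model changes the energy alone; the level is B3LYP-D3(BJ)/def2-SVP throughout, and the kind of energy is electronic. From a conductor-like polarizable continuum model of acetonitrile to the SMD (solvation model based on density) continuum model of acetonitrile this step's barrier goes from 51.2 kcal/mol to 51.4 kcal/mol, a shift of +0.2 kcal/mol with the change of model. With 167 steps of this class counted, the shifts centre on a median of +0.5 kcal/mol, with eight of ten inside +0.3 kcal/mol to +0.8 kcal/mol; this step, itself counted, lies below that span. With a further step of the class in view, its barrier in the conductor-like model of acetonitrile plus 0.5 kcal/mol stands for the one in the SMD model of acetonitrile, plus or minus 0.3 kcal/mol (so far does the span reach from its median); such a margin leaves each model's own error aside; more than half of the median shift is margin here (0.3 kcal/mol of 0.5 kcal/mol): the direction carries to a further step, the size much less so. Taking this step as the case, 51.2 kcal/mol plus 0.5 kcal/mol is 51.7 kcal/mol, beside 51.4 kcal/mol computed in the SMD model of acetonitrile, and that leaves 0.3 kcal/mol, inside the margin; with nothing added the gap would be 0.2 kcal/mol: on this step the rule does worse than leaving the barrier as it is; the margin goes by the span's longer side, so a step past the end that lies nearer the median may still be inside it.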